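The problem as it is set: `C[CH:3](C)[NH:7]/[C:2](N)=[N:5]\[C-:6]=[NH2+]>>[H]/[N:7]=[C:2](N)/[N:5]=[C:6](/N)[CH:3](C)C` shows one molecule rearranging into one product. How high is the barrier of this step, and which of the two bonds at C3 is further along at the transition state? On the convention of the answer: energies are given in electronic energy at B3LYP-D3/TZVP in the gas phase, unless something else is named, and a barrier is counted from the reactant as the data set optimised it on its own. Bond orders and charges are ours, at B3LYP-D3(BJ)/def2-SVP on the geometries of the RGD1 data set; the energies are that set's own, at B3LYP-D3/TZVP; the set assigned the saddle point to this reaction with a trained classifier, and it reports no path followed from it at a DFT level.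

Which bonds change? The drawn structures give the list. In the reactant `C[CH:3](C)[NH:7]/[C:2](N)=[N:5]\[C-:6]=[NH2+]` the isopropyl carbon C3 is bonded to N7, and C6 carries a formal negative charge next to a positively charged nitrogen. In the product `[H]/[N:7]=[C:2](N)/[N:5]=[C:6](/N)[CH:3](C)C` the isopropyl group stands on C6 and no formal charges are drawn. The C3-C6 bond forms. The C3-N7 bond breaks. C2-N7 and N5-C6 rise to double bonds, and C2-N5 and the bond from C6 to the positively charged nitrogen drop to single bonds.

What kind of transition state is this? C3, N7, C2, N5 and C6 form a ring of five atoms, with the migrating carbon held between the nitrogen that it gives up and the carbon that takes it.

How high would one put the barrier from the structures alone? The forecaster reasoned that the small ring forces a bent, front-side approach on C3, and that partly breaking a bond from nitrogen to a secondary carbon should cost energy as well. Against this, the forecaster argued that the attacking carbon is a true carbanion (a mistake, since C6 is the divalent carbon of a neutral, nitrogen-stabilised carbene drawn in its ylide form), and that the leaving nitrogen should take on imine character as it departs. It reasoned that these effects should balance at a height above an open-chain displacement and below a homolytic cleavage.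

For this case the calculation gives a barrier of 50.5 kcal/mol in electronic energy at B3LYP-D3/TZVP in the gas phase (above the reactant as the data set optimised it on its own). On the barrier: the blind forecast of 34.0 kcal/mol for the barrier in electronic energy at B3LYP-D3/TZVP in the gas phase (above the reactant as the data set optimised it on its own) came out 16.5 kcal/mol too low.

What lies on the other side of the saddle point? The calculation gives a reaction energy of -34.9 kcal/mol in electronic energy at B3LYP-D3/TZVP in the gas phase (between the molecules of the two sides, each as the data set optimised it on its own). For the way back it gives a reverse barrier of 85.5 kcal/mol in electronic energy at B3LYP-D3/TZVP in the gas phase (above the product as the data set optimised it on its own).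

How long are the two bonds at C3 at the saddle point? The forecaster expected the forming bond to be long, since in the forecaster's view a carbanion, which it took C6 to be, needs only a distant contact to begin handing over charge. The breaking bond should, it reasoned, be stretched beyond a normal single bond without being severed.

The calculated saddle point shows lengths of 2.55 Å for C3-C6 and 2.22 Å for C3-N7 at the transition state. On the forming bond: the forecast of 2.25 Å for C3-C6 came out 0.30 Å too short. On the breaking bond: the forecast of 2.05 Å for C3-N7 came out 0.17 Å too short.

How far has each bond changed there? A word on the measure: the bond orders are of Wiberg's kind, in the IAO basis and the charges are IAO charges, at B3LYP-D3(BJ)/def2-SVP on the data set's geometries. The saddle point has a C3-C6 bond order of 0.37 at the transition state and a C3-N7 bond order of 0.35. As shares of the whole change: C3-C6 stands at 37% of its change in bond order, and C3-N7 stands at 65% of its change in bond order. On the two bonds at C3: C3-N7 is further along than C3-C6 at the transition state.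

What of the two bonds at C2, the back of the ring? The calculation gives a C2-N7 bond order of 1.51 at the transition state and a C2-N5 bond order of 1.23.

Where does the saddle point stand between the two sides? Over both bonds, on average the two forming and breaking bonds stand at 51% of their change in bond order, and this is a central transition state.

In short: a barrier of 50.5 kcal/mol in electronic energy at B3LYP-D3/TZVP in the gas phase (above the reactant as the data set optimised it on its own); C3-N7 further along than C3-C6 at the transition state.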